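Start at the reactant end of the path, where the two molecules are still as drawn: `COc1ccc([N:5]=[N+:1]=[N-:7])cc1.CS[C:4]#[CH:3]>>COc1ccc(-[n:5]2[n:1][n:7][c:4](SC)[cH:3]2)cc1`. On the left, N5 carries the methoxyphenyl ring and is joined to N1, and N1 is joined to the terminal N7. N1 bears the positive formal charge and N7 the negative one. In the alkyne, C3 carries the hydrogen and C4 the methylthio group, and C3-C4 is the triple bond. The step drawn here, read from left to right, is a 1,3-dipolar cycloaddition of an azide to an alkyne.

Two bonds form, N5-C3 and N7-C4. The drawn product holds a new ring of five atoms. Around that ring run N5, N1, N7, C4 and C3, with the aryl ring still on N5, the methylthio group still on C4 and the hydrogen still on C3. The methoxy group stays outside the ring and takes no part in any drawn change.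

What is open now concerns these four atoms, N5, C3, N7 and C4, and the energy along the way from one side of the drawing to the other. Bond orders are Wiberg bond orders in the IAO basis. Unless something else is named, an energy here is an electronic energy at B3LYP-D3(BJ)/def2-SVP in the gas phase and a barrier is counted from the complex of the two partners. Where, along the stretch in which the bonds change, does the transition state lie? The transition state lies at 31% of the stretch of the path in which the bonds change.

What do the two forming bonds, N5-C3 and N7-C4, look like at that place? The point at 31% of the stretch of the path in which the bonds change has an electronic energy at B3LYP-D3(BJ)/def2-SVP in the gas phase of 18.0 kcal/mol above the complex of the two partners, with 2.14 Å for N5-C3 (bond order 0.29), 2.24 Å for N7-C4 (0.27).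

How high is the climb to this point? The climb comes out as a barrier that comes to 18.0 kcal/mol above the complex of the two partners, in electronic energy at B3LYP-D3(BJ)/def2-SVP in the gas phase, with a barrier that comes to 21.9 kcal/mol above the complex of the two partners, in electronic energy at ωB97M-V/def2-TZVP//B3LYP-D3(BJ)/def2-SVP in the gas phase beside it.

How far along their change in bond order do N5-C3 and N7-C4 stand at the transition state? At the transition state the two forming bonds stand, on average, at 22% of their change in bond order; under 40% counts as early and over 60% as late, so it is early; the per cent of the stretch measures something else, the place on the way.

The path runs in one stage. What lengths and bond orders do N5-C3 and N7-C4 have on the far side of the barrier? The point at 77% of the stretch of the path in which the bonds change has an electronic energy at B3LYP-D3(BJ)/def2-SVP in the gas phase of 18.9 kcal/mol below the complex of the two partners, with 1.64 Å for N5-C3 (bond order 0.92), 1.69 Å for N7-C4 (0.94). At 77% of that stretch the path is not yet at its end: the energy there lies 46.3 kcal/mol above the minimum at the product end of the path. The step as a whole comes to a reaction energy of -65.2 kcal/mol between the minima at the two ends of the path, in electronic energy at B3LYP-D3(BJ)/def2-SVP in the gas phase.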